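Which bonds have to be made and broken in this step, `O=[c:6]1[o:1][c:2](-c2ccc(OC(F)(F)F)cc2)[n:5][s:9]1>>O=[C:6]=[O:1].FC(F)(F)Oc1ccc([C:2]#[N+:5][S-:9])cc1`, and how high is its barrier?

Two bonds have to be broken, C2-O1 and S9-C6, and two bonds that survive have to rise in order, C2-N5 and C6-O1. The step drawn here, read from left to right, is a loss of carbon dioxide from a 1,3,4-oxathiazol-2-one to a nitrile sulfide.

Take the reactant, `O=[c:6]1[o:1][c:2](-c2ccc(OC(F)(F)F)cc2)[n:5][s:9]1`, atom by atom. It is one neutral molecule built on a five-membered ring. Walking round that ring you meet C6, O1, C2, N5 and S9, and then you are back at C6. So C6 stands between two ring heteroatoms, O1 and S9, and it also carries an exocyclic oxygen through a double bond. That oxygen has no label, and it stays on C6. C2 stands between O1 and N5, is double-bonded to N5 when the ring is written out with localised bonds, and bears the one substituent of the ring, a phenyl ring. At the para position of that phenyl ring stands an oxygen that carries a trifluoromethyl group. This whole aryl group stays on C2, and its own bonds are untouched. S9 bears nothing beyond its two ring neighbours, N5 and C6.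

Now the changes. C2-O1 breaks and S9-C6 breaks, so the ring opens at two places and two molecules separate. Every pair of atoms bonded in the products is already bonded in the reactant. In `O=[C:6]=[O:1]`, C6-O1 rises to a double bond, and C6 bears two double bonds to oxygen. In `FC(F)(F)Oc1ccc([C:2]#[N+:5][S-:9])cc1`, C2-N5 rises to a triple bond, N5 carries a formal positive charge, and S9, now bound to N5 alone, carries a formal negative charge.

On geometries from B3LYP-D3(BJ)/def2-SVP throughout: electronic energies in the gas phase, with barriers from the reactant at its lowest located minimum.

This step's barrier is 34.5 kcal/mol at B3LYP/def2-SVP and 34.4 kcal/mol at B3LYP-D3(BJ)/def2-SVP: it moves by -0.1 kcal/mol.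

Its class, 97 steps computed alike, has a median of -0.2 kcal/mol for that change, with eight of ten from -0.4 kcal/mol to -0.1 kcal/mol: this step lies at the upper edge of that span.

The class's median move, -0.2 kcal/mol, is small: what counts on a next step of this class computed alike is the allowance: the barrier at B3LYP/def2-SVP with the median added came within 0.2 kcal/mol of the barrier at B3LYP-D3(BJ)/def2-SVP in eight of ten or more of these steps.

Tried on this step: 34.3 kcal/mol expected, 34.4 kcal/mol found at B3LYP-D3(BJ)/def2-SVP: off by 0.1 kcal/mol, inside the allowance. This step's barrier is better taken from ωB97M-V/def2-TZVP, which on the same geometries gives 42.1 kcal/mol.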